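A: Here is the structure: `O=C(c1cc(=O)[nH]c(=O)[nH:5]1)/[N:11]=[c:14]1\s[cH:10][c:13](-[c:3]2cccc[cH:12]2)[n:4]1-[c:1]1[cH:7]ccc[c:8]1[N+:15](=[O:6])[O-:9]`

B: From the far end, a six-membered ring carries two ring carbonyl groups and two ring nitrogens, one of them holding H5. A side-chain carbonyl links that ring to N11, and N11 sits doubly bonded on C14 of a five-membered ring with sulfur. That ring holds N4, and N4-C1 joins it to the nitro-bearing ring.

A: What moves there?

B: What happens here is a biaryl-type turn through the plane.

A: What sits around that bond?

B: Around N4-C1, C13 bears an aryl ring, C14 bears a nitrogen substituent, C8 bears a nitro group and C7 bears a hydrogen.

A: Where do the numbers come from?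

B: Both energies and geometries were produced by a neural network potential named OrbMol v2.

A: The forecast came first, from the drawing alone. The forecaster put the acyl group on the sulfur side, with a favourable sulfur-oxygen contact, which left the N11 lone pair pointing toward the aryl ring. At the start, the thinking went, the nitro-bearing ring stood almost perpendicular to the heterocycle, with little conjugation to flatten it and a weak attraction between a nitro oxygen and C14 holding it just short of square. In the flat form the phenyl on C13 could swing away from C7 at little cost, so the forecaster located the worse contact on the other side, where the nitro group met C14 and N11. There the nitro group had to twist out of its ring plane, losing conjugation and turning its oxygens toward the nitrogen lone pair. Bending at N4 and C1 and the open outer angles of the five-membered ring offered relief, and with only a single large group beside the axis on the nitro-bearing ring the forecaster settled on a substantial but not extreme barrier.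

B: Values are gas-phase electronic energy, counted from the starting minimum. End minus start is 0.0 kcal/mol, too little to call one the lower.

A: What does the crossing cost?

B: It costs a 27.7 kcal/mol barrier. The path began from a single initial conformer.

A: And the forecast?

B: The guess for the barrier, 24.0 kcal/mol, was 3.7 kcal/mol too low.

A: What stands behind those energies?

B: The potential was fitted to ωB97M-V with def2-TZVPD.

A: How does the geometry run?

B: The angle between the two ring planes is about 60° at the start, 11° at the saddle and about 60° at the end. The forecast of 75° for the twist at the start was about 15° too wide.

A: Which atoms meet in the passage?

B: At the transition state C13 faces C7 and C14 faces C8. The torsion angle C13-N4-C1-C8 is 177° at the saddle. Where C13 passes C7, the nearest approach is C3···H7 at 2.22 Å. Where C14 passes C8, the nearest approach is N11···N15 at 2.56 Å. The angle C13-N4-C1 is 124° at the start, 121° at the saddle and 124° at the end.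

A: And H5, out on the far ring?

B: The distance H5···O9 is 3.9 Å at the start, 2.2 Å at the saddle and 2.7 Å at the end.

A: Does anything else turn?

B: A turn about C13-C3 comes with the motion, and a turn about C8-N15 comes with the motion.

A: Was any form left aside?

B: A second flat form, C13 beside C8, was left out.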